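Let us draw it out and take our time: `CC(=O)O[CH2:1][CH2:6][O:9][C:2](C(F)(F)F)=[O:7]>>CC(=O)O[CH:1]=[CH2:6].FC(F)(F)[C:2](=[O:9])[OH:7]`. We start on C1. It carries the acetate group through an oxygen, and it carries H1, one of its hydrogens. Next to it stands C6, a methylene carbon, and C6 holds O9. O9 is joined to C2, the carbonyl carbon of the second ester group, and C2 bears the trifluoromethyl group and the carbonyl oxygen O7.

Now we read across the arrow. H1 ends up on O7, so H1-O7 forms. H1-C1 breaks and C6-O9 breaks. C1-C6 rises to a double bond, O9-C2 rises to a double bond, and C2-O7 drops to a single bond. We trace the atoms that take part: H1, C1, C6, O9, C2, O7, and back to H1. They form a ring of six atoms at the transition state.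

The step drawn here, read from left to right, is an ester pyrolysis (syn elimination of an acid from a carboxylic or carbonic ester).

How high does this ring stand above the reactant? From where do we count that height? And how does the number move when the geometries stay put and the level of theory changes?

We fix our convention on the board: barriers are counted from the reactant at its lowest located minimum; unless something else is named they are given in electronic energy, in the gas phase, at ωB97M-V/def2-TZVP//B3LYP-D3(BJ)/def2-SVP. On that count the step has a barrier in electronic energy above the reactant at its lowest located minimum at ωB97M-V/def2-TZVP//B3LYP-D3(BJ)/def2-SVP in the gas phase that comes to 55.7 kcal/mol.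

Now the starting point. The minimum at the reactant end of the path is a zero of its own. The same saddle point carries a barrier in electronic energy above the minimum at the reactant end of the path at ωB97M-V/def2-TZVP//B3LYP-D3(BJ)/def2-SVP in the gas phase that comes to 55.2 kcal/mol.

Next we keep the geometries and turn to the level of theory. The barrier in electronic energy above the reactant at its lowest located minimum in the gas phase, always with the saddle point and the minima on both sides as optimised at B3LYP-D3(BJ)/def2-SVP, comes to 51.9 kcal/mol at B3LYP-D3(BJ)/def2-SVP, 55.2 kcal/mol at B3LYP/6-31G(d), 51.2 kcal/mol at B3LYP-D3(BJ)/def2-TZVP, 55.8 kcal/mol at ωB97X-D/6-311+G(d,p) and 55.7 kcal/mol at ωB97M-V/def2-TZVP.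

We take the changes one at a time, each against the level of the geometries. First, in electronic energy in the gas phase, the change from B3LYP-D3(BJ)/def2-SVP to B3LYP-D3(BJ)/def2-TZVP//B3LYP-D3(BJ)/def2-SVP moves the barrier, counted from the reactant at its lowest located minimum, by 0.7 kcal/mol, which counts as about the same. Next, in electronic energy in the gas phase, the change from B3LYP-D3(BJ)/def2-SVP to B3LYP/6-31G(d)//B3LYP-D3(BJ)/def2-SVP raises the barrier, counted from the reactant at its lowest located minimum, by 3.3 kcal/mol. Then, in electronic energy in the gas phase, the change from B3LYP-D3(BJ)/def2-SVP to ωB97X-D/6-311+G(d,p)//B3LYP-D3(BJ)/def2-SVP raises the barrier, counted from the reactant at its lowest located minimum, by 3.9 kcal/mol.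

Where does the step lead? The path ends with a 14.3 kcal/mol reaction energy in electronic energy between the minima at the two ends of the path at B3LYP-D3(BJ)/def2-SVP in the gas phase. The calculation also finds a 15.0 kcal/mol reaction energy in electronic energy between the minima at the two ends of the path at ωB97M-V/def2-TZVP//B3LYP-D3(BJ)/def2-SVP in the gas phase.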